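`C/[N+:7]([CH2-:5])=[CH:8]/C#N.C/[CH:1]=[CH:9]/[N+](=O)[O-]`

C8-C9 and C5-C1 are the two bonds that have to form, and no bond has to break outright, in this reaction: `C/[N+:7]([CH2-:5])=[CH:8]/C#N.C/[CH:1]=[CH:9]/[N+](=O)[O-]>>C[N:7]1[CH2:5][C@@H:1](C)[C@H:9]([N+](=O)[O-])[C@@H:8]1C#N`. C9-C1 drops to a single bond, from the double bond of the alkene as drawn, and N7-C8 also drops from a double to a single bond.

Which atoms supply the ends of the new bonds? One partner is an azomethine ylide. N7 bears a methyl group and a formal plus charge, C5 is a methylene end with a formal minus charge, and C8 bears one hydrogen and the cyano group and stands joined to N7 by a double bond as drawn. The three-atom unit C5, N7, C8 has C5 and C8 as its ends. The other partner is an alkene: C1 bears a methyl group and C9 bears a nitro group.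

How do the ends pair up? C5, the methylene end, meets C1, the carbon with the methyl group. C8, the carbon with the cyano group, meets C9, the carbon with the nitro group.

What ring results? Reading round the product gives N7, C5, C1, C9, C8 and back to N7: a five-membered ring, a pyrrolidine. The formal charges of the ylide are gone from N7 and C5. C1, C9 and C8 are stereocentres as drawn, each bearing one hydrogen and one substituent outside the ring, and C5 stays a methylene group.

How many steps does this take? Both ring bonds form in the same step. The transition state of this step has the exo shape.

Each number in a solvent rests on single points at the gas-phase geometries, in electronic energy at B3LYP-D3(BJ)/def2-SVP, and is set against the gas phase; the barrier is counted from the complex of the two partners; up to 0.5 kcal/mol counts as about the same. The calculation gives this step a barrier of 4.3 kcal/mol in the gas phase. C1 keeps its methyl group and C9 its nitro group in the product. In the conductor-like model acetonitrile lowers the barrier by 4.0 kcal/mol and toluene lowers it by 1.9 kcal/mol. C8 keeps its cyano group in the product. In SMD acetonitrile lowers the barrier by 3.6 kcal/mol and toluene lowers it by 1.2 kcal/mol. For toluene SMD leaves the barrier 0.7 kcal/mol above the conductor-like model's, the larger of the two gaps between the models. Charges are IAO charges. The labelled atoms are C5, N7 and C8 of the ylide and C1 and C9 of the alkene; at them C8-C9 and C5-C1 form, and C9-C1 and N7-C8 drop to single bonds. At the transition state the labelled atoms bear about as much charge, signs aside, as at the reactant end of the path. In every 100 steps computed alike whose labelled atoms bear about as much charge, signs aside, at the transition state, acetonitrile in the conductor-like model lowers the barrier in 51, raises it in 16 and leaves it about the same in 33: this step belongs to the 51 with the lower barrier; in SMD acetonitrile lowers this step's barrier.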